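On first sight of the structures the forecaster thought of a nucleophile and a leaving group held in one molecule. The step as drawn is `C[C:2](=O)[O:8]/[C:4](C)=[N:3]/c1cccc(Cl)c1>>C[C:2](=O)[N:3](c1cccc(Cl)c1)[C:4](C)=[O:8]`. As drawn, from left to right, this step is a Mumm rearrangement. On the left, O8 links C4 to the carbonyl carbon C2, while N3 is double-bonded to C4 and carries the aryl ring with its meta chlorine. Each of C2 and C4 bears a methyl group. On the right, N3 carries C2, C4 and the aryl ring, and O8 is a carbonyl oxygen on C4. N3-C2 forms and O8-C2 breaks, while C4-O8 rises to a double bond and C4-N3 drops to a single bond.

The forecaster reasoned that N3 would be the nucleophile, C2 the electrophile and O8 the leaving group. It argued that the attack of N3 on C2 and the cleavage at O8 would have to pass through a cyclic arrangement of N3, C2, O8 and C4. The forecaster reasoned that such a ring could not be large, and it concluded that neither changing bond should be very long at the transition state. It expected closing that ring to carry a real cost. The forecaster thought the meta chlorine would make N3 somewhat less nucleophilic and would raise the barrier. It thought the methyl groups on C2 and C4 would add slightly to the barrier as well. The forecaster weighed the cost of the ring against the reasonable nucleophilicity of N3, and it judged that the barrier would be real but accessible. It expected N3-C2 to be somewhat longer than O8-C2 at the transition state, with the two close in length. The forecaster pictured the nitrogen arriving while the leaving bond had stretched moderately. It reasoned that bond formation and bond cleavage would proceed together in the cyclic arrangement, and it concluded that the transition state would sit close to the middle of the path.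

The calculation locates a transition state with a single imaginary frequency of 332i cm-1. For the bond that breaks, the optimised structures give O8-C2 measuring 1.40 Å at the reactant end of the path and O8-C2 measuring 1.78 Å at the transition state. The forecast of 1.75 Å for O8-C2 came out 0.03 Å too short, which counts as a hit. The bond that forms comes out with N3-C2 measuring 1.43 Å at the product end of the path and N3-C2 measuring 1.91 Å at the transition state. The forecast of 1.85 Å for N3-C2 came out 0.06 Å too short, which counts as a hit. Both bonds take part in the motion across the barrier: N3-C2 makes up 38% of the stretching of the two forming and breaking bonds in the imaginary mode, and O8-C2 makes up 62% of the stretching of the two forming and breaking bonds in the imaginary mode.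

The electronic structure comes next. The bond orders are of Wiberg's kind, in the IAO basis and the charges are IAO charges, at B3LYP-D3(BJ)/def2-SVP. The two bonds to C2 appear as N3-C2 with a bond order of 0.40 at the transition state and O8-C2 with a bond order of 0.46. The two bonds to C4 appear as C4-O8 with a bond order of 1.33 and C4-N3 with a bond order of 1.48. How far has each bond travelled? N3-C2 stands at 38% of its change in bond order, and O8-C2 stands at 52% of its change in bond order. On average the two forming and breaking bonds stand at 45% of their change in bond order. The blind forecast that the transition state would be central holds: the transition state is central.

The charges on the three atoms around the moving group can be read in pairs. O8 shows a charge of -0.33 e on O8 at the reactant end of the path and a charge of -0.43 e on O8 at the transition state. N3 shows a charge of -0.32 e on N3 at the reactant end of the path and a charge of -0.28 e on N3 at the transition state. C2 shows a charge of 0.54 e on C2 at the reactant end of the path and a charge of 0.51 e on C2 at the transition state.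

The remaining question is how high the path climbs. What follows is electronic energy at ωB97M-V/def2-TZVP on geometries from B3LYP-D3(BJ)/def2-SVP in the gas phase wherever nothing else is named, with each barrier counted from the reactant at its lowest located minimum. The step comes with a -11.4 kcal/mol reaction energy in electronic energy between the separate, relaxed molecules of the two sides at ωB97M-V/def2-TZVP//B3LYP-D3(BJ)/def2-SVP in the gas phase. Keeping the structures of the saddle point and of the minima on both sides as B3LYP-D3(BJ)/def2-SVP gave them, the barrier in electronic energy above the reactant at its lowest located minimum in the gas phase is 17.7 kcal/mol at B3LYP-D3(BJ)/def2-SVP, 17.8 kcal/mol at B3LYP-D3(BJ)/def2-TZVP, 17.5 kcal/mol at PBE0-D3(BJ)/def2-TZVP, 20.2 kcal/mol at ωB97X-D/def2-TZVP and 20.4 kcal/mol at ωB97M-V/def2-TZVP. The blind forecast of 29.0 kcal/mol for the barrier in electronic energy above the reactant at its lowest located minimum at ωB97M-V/def2-TZVP//B3LYP-D3(BJ)/def2-SVP in the gas phase came out 8.6 kcal/mol too high.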